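`CS[C:6]1=[C:7](C)[C@H:4]2[N:3]=[N:10][C@:11]1(C)[N:8]=[N:5]2`

C11-N8 and N5-C4 are the two bonds that have to break in `CS[C:6]1=[C:7](C)[C@H:4]2[N:3]=[N:10][C@:11]1(C)[N:8]=[N:5]2>>CS[c:6]1[c:11](C)[n:10][n:3][cH:4][c:7]1C.[N:5]#[N:8]`. No new bond has to be made between atoms that stand apart in the reactant.

The step drawn here, read from left to right, is a retro-Diels-Alder loss of dinitrogen from the bicyclic adduct of an azine and an alkyne.

What does the reactant look like around these bonds? It is a bicycle with C4 and C11 as bridgeheads, and three bridges of two atoms each run between them, each bridge joined by a double bond. N8 stands on C11 and N5 on C4; N10 stands on C11 and N3 on C4; C6 stands on C11 and C7 on C4. Any two bridges close a six-membered ring.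

What sits at the reacting carbons? C4 bears a hydrogen and C11 a methyl group. On the carbon bridge, C6 carries a methylthio group and C7 a methyl group.

What leaves? N8 and N5 depart as dinitrogen, and N8-N5, a double bond in the reactant, ends as its triple bond.

What remains? One six-membered ring of four carbons and two nitrogens. C11-N10, C11-C6, C4-N3 and C4-C7, single in the reactant, gain double-bond character, and N3-N10 and C6-C7 lose double-bond character. C4 is now the ring's one carbon with a hydrogen.

Harmonic frequencies, geometries and energies all come from B3LYP-D3(BJ)/def2-SVP; an ideal gas, 1 atm, 298.15 K; both barriers are heights above the reactant at its lowest located minimum; throughout this class one molecule passes through the saddle point. A free energy of activation holds more than the electronic barrier: the changes in zero-point energy and thermal enthalpy, and the entropy change times minus the temperature. In electronic energy the barrier is 1.4 kcal/mol, in free energy 0.5 kcal/mol: this step's correction comes to -0.9 kcal/mol. -0.8 kcal/mol is the median correction over 53 of the class's steps, and -1.0 kcal/mol to -0.7 kcal/mol holds four in five of them; the step told here lies inside that range. A margin of 0.2 kcal/mol around the electronic barrier less 0.8 kcal/mol took in at least four in five of these steps: keep it for a further step. Tried on this step: 1.4 kcal/mol with 0.8 kcal/mol taken off comes to 0.6 kcal/mol; the calculation gives 0.5 kcal/mol: 0.1 kcal/mol off, inside the margin.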